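The frontier orbitals open this step, and the two molecules need names for them: partner A is `CC(=O)[C:9](C)=[N+:8]=[N-:3]`, which bears N3, N8 and C9, and partner B is `COC[C:6](C)=[S:1]`, which bears S1 and C6. Partner A has the HOMO of partner A at -6.4 eV at B3LYP-D3(BJ)/def2-SVP and the LUMO of partner A at -1.7 eV at B3LYP-D3(BJ)/def2-SVP. Partner B has the HOMO of partner B at -5.9 eV at B3LYP-D3(BJ)/def2-SVP and the LUMO of partner B at -2.1 eV at B3LYP-D3(BJ)/def2-SVP.

Which pairing of an occupied orbital with an empty one lies closer? Setting each HOMO against the other molecule's LUMO, the gap from the HOMO of partner A to the LUMO of partner B at B3LYP-D3(BJ)/def2-SVP, 4.3 eV, and the gap from the HOMO of partner B to the LUMO of partner A at B3LYP-D3(BJ)/def2-SVP, 4.2 eV, are about the same.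

What do these orbitals have to accomplish? The drawing says it: `CC(=O)[C:9](C)=[N+:8]=[N-:3].COC[C:6](C)=[S:1]>>COC[C@:6]1(C)[N:3]=[N:8][C@@:9](C)(C(C)=O)[S:1]1`.

The step drawn here, read from left to right, is a 1,3-dipolar cycloaddition of a diazo compound to a thiocarbonyl group.

Now the atoms. In partner A, C9 carries a methyl group and a ketone carbonyl group, and it is double-bonded to N8, which is double-bonded to the end atom N3. As drawn, N8 has the formal positive charge and N3 the formal negative charge. In partner B, C6 carries a methyl group and a methoxymethyl group, and it is double-bonded to S1. Neither C9 nor C6 bears a hydrogen. Two bonds form, C9-S1 and N3-C6, and a ring of five atoms closes, with S1 bridging C6 and C9. C9-N8 drops to a single bond, and S1-C6 drops to a single bond.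

Is there an intermediate between the two sides? In the calculation, the path has a single stage.

What does the saddle point look like? The optimised structure has a single imaginary frequency of 347i cm-1 and 2.47 Å for C9-S1 and 2.14 Å for N3-C6 at the transition state. The closed ring then holds a C9-S1 distance of 1.85 Å at the product end of the path and an N3-C6 distance of 1.47 Å.

How far has each bond changed at that point? For this question, by bond order is meant the Wiberg bond order in the IAO basis, by charge the IAO charge, at B3LYP-D3(BJ)/def2-SVP. C9-S1 has covered 33% of the way to its product bond order at the transition state, and N3-C6 has covered 36% of the way to its product bond order. Bonds already drawn stand at a C9-N8 bond order of 1.28, an S1-C6 bond order of 1.46 and an N8-N3 bond order of 2.24. On average the two forming bonds stand at 35% of their change in bond order, and the saddle point is early.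

What happens to the charges at the two ends of the C9-S1 contact? The atoms start as C9 with a charge of -0.11 e at the reactant end of the path and S1 with a charge of -0.11 e. Next comes C9 with a charge of 0.00 e at the transition state and S1 with a charge of -0.14 e.

How high is the climb to this point? What follows is electronic energy at ωB97M-V/def2-TZVP on geometries from B3LYP-D3(BJ)/def2-SVP in the gas phase, with each barrier counted from the separated molecules, wherever nothing else is named. For the climb itself, the calculation gives a barrier of 9.1 kcal/mol at ωB97M-V/def2-TZVP//B3LYP-D3(BJ)/def2-SVP in the gas phase, in electronic energy, above the separated molecules.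

What does it cost to bend each partner into shape? Here the electronic distortion energy of partner B at B3LYP-D3(BJ)/def2-SVP in the gas phase, 8.2 kcal/mol, is smaller than that of partner A, 19.4 kcal/mol. Against that cost stands an electronic interaction energy of -22.2 kcal/mol between the two distorted partners at the transition state at B3LYP-D3(BJ)/def2-SVP in the gas phase. The 19.4 kcal/mol of electronic energy to distort partner A, the 8.2 kcal/mol of electronic energy to distort partner B and the electronic interaction energy of -22.2 kcal/mol between them add up to the barrier of 5.4 kcal/mol in electronic energy above the separated molecules at B3LYP-D3(BJ)/def2-SVP in the gas phase.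

Where does the step end? The ring lies at a reaction energy of -30.0 kcal/mol at ωB97M-V/def2-TZVP//B3LYP-D3(BJ)/def2-SVP in the gas phase, in electronic energy, between the separate, relaxed molecules of the two sides.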